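`N#CC/[CH:3]=[CH:4]/[CH2:7][B:1](Cl)Cl>>N#CC[C@H:3]([CH:4]=[CH2:7])[B:1](Cl)Cl`

`Cl[B:1](Cl)[CH2:7]/[CH:4]=[CH:3]/Oc1ccccc1>>Cl[B:1](Cl)[C@@H:3](Oc1ccccc1)[CH:4]=[CH2:7]`

As drawn, from left to right, either reaction is a 1,3-borotropic shift of an allylboron compound.

One group on C3 separates the two structures: the cyanomethyl member carries a cyanomethyl group there, a methylene carbon bearing a cyano group, and the phenoxy member carries a phenoxy group, an oxygen atom bearing a benzene ring. The remaining atoms of the two reactants are identical. Each reactant is an allyl dichloroborane: boron atom B1 bears two chlorine atoms and is bonded to the methylene carbon C7, C7 is bonded to C4, and C4 is joined to C3 by a double bond. In both reactions, B1-C3 forms and B1-C7 breaks. The C4-C3 bond drops to a single bond, and the C7-C4 bond rises to a double bond. The changed group stands directly on C3, an atom that gains a bond. In the cyanomethyl member the atom attached to C3 is carbon; in the phenoxy member it is oxygen. In each product, C3 carries a hydrogen atom, the dichloroboryl group, the changed group and a terminal vinyl group made up of C4 and C7. C3 is thus a stereocentre, drawn as one configuration.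

Each structure is the one optimised at B3LYP-D3(BJ)/def2-SVP, whatever the level of its energy; at 1.0 kcal/mol or less a gap counts as too close to call; electronic energy and the gas phase apply to every barrier here; both members' barriers are counted from the reactant at its lowest located minimum.

For the cyanomethyl member the barrier at B3LYP/def2-SVP is 27.1 kcal/mol, for the phenoxy member it is 29.4 kcal/mol; between the two lies a gap of 2.3 kcal/mol, the cyanomethyl member being the lower.

The cyanomethyl member comes to a barrier of 24.7 kcal/mol at B3LYP-D3(BJ)/def2-SVP, the phenoxy member to one of 27.1 kcal/mol; the cyanomethyl member's is the lower by 2.4 kcal/mol.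

The change from B3LYP/def2-SVP to B3LYP-D3(BJ)/def2-SVP moves the cyanomethyl member's barrier by -2.4 kcal/mol and the phenoxy member's by -2.3 kcal/mol; with its sign, as the phenoxy member's barrier less the cyanomethyl member's, the gap reads +2.3 kcal/mol and then +2.4 kcal/mol: a move of 0.1 kcal/mol.

Taking the counted pairs of the class together, 130 pairs of 95 reactions, a barrier's move has a median size of 2.5 kcal/mol, a gap's move one of 0.6 kcal/mol, and eight of ten gaps move by no more than 1.1 kcal/mol; among the 90 pairs with a called gap at B3LYP/def2-SVP the order is the same at B3LYP-D3(BJ)/def2-SVP for 83, the other way round for none and too close to call for 7; the count takes in this pair too.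

Turning to a further pair of the class, the estimate of the gap at B3LYP-D3(BJ)/def2-SVP is the gap at B3LYP/def2-SVP, to within 1.1 kcal/mol in eight cases of ten; a single barrier is another matter: its median move, 2.5 kcal/mol, is at least twice the gap's, 0.6 kcal/mol; none of these numbers says how accurate either level is.

With 0.1 kcal/mol, the move of this pair's gap lies within the allowance of 1.1 kcal/mol; the cyanomethyl member has the lower barrier at B3LYP/def2-SVP and at B3LYP-D3(BJ)/def2-SVP alike: the order holds.

How often such an estimate holds was counted on some computed cases of the class; for further cases it may hold less often.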